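A: On seeing `COC[C:8](=[CH2:5])[CH2:6][O:4][C:7](C(F)(F)F)=[NH:1]>>COC[C:8]([CH2:5][NH:1][C:7](C(F)(F)F)=[O:4])=[CH2:6]`, the forecaster thought of an imidate turning into an amide.

B: The step drawn here, read from left to right, is a [3,3]-sigmatropic rearrangement of an allylic imidate to an amide (the Overman type).

A: Read the left side atom by atom. C7 carries the trifluoromethyl group, a double bond to N1 and a single bond to O4. O4 is joined to C6, C6 to C8, and C8 has a double bond to C5 and also carries the methoxymethyl branch.

B: And on the right side?

A: N1-C5 forms and O4-C6 breaks. N1-C7 drops to a single bond and C7-O4 rises to a double bond. C8-C5 drops to a single bond and C6-C8 rises to a double bond.

B: What would somebody seeing only those drawings make of the driving force?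

A: The forecaster reasoned that the amide would be much the more stable arrangement of these atoms. It concluded that the step should release energy clearly.

B: What should that mean for the saddle point?

A: The forecaster inferred that the transition state would be early. It expected O4-C6 to be only moderately stretched and N1-C5 to be still long.

B: And how would the substituents bear on the barrier?

A: The forecaster judged that the branch on C8 should neither conjugate with the forming bond nor seriously hinder it. It reasoned that the trifluoromethyl group would make the imidate electron-poor and lower the barrier slightly. The forecaster guessed one figure for the barrier and one length each for N1-C5 and O4-C6.

B: Then let us turn to the calculation. How high is the barrier?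

A: One convention covers the energies: unless the sentence names something else, read every energy as electronic energy at PBE0-D3(BJ)/def2-TZVP on geometries from B3LYP-D3(BJ)/def2-SVP in the gas phase and every barrier as measured from the minimum at the reactant end of the path. The calculation arrives at a barrier that comes to 34.0 kcal/mol in electronic energy above the minimum at the reactant end of the path at PBE0-D3(BJ)/def2-TZVP//B3LYP-D3(BJ)/def2-SVP in the gas phase. The blind forecast of 27.0 kcal/mol for the barrier in electronic energy above the minimum at the reactant end of the path at PBE0-D3(BJ)/def2-TZVP//B3LYP-D3(BJ)/def2-SVP in the gas phase proved 7.0 kcal/mol too low.

B: And the energy of the whole step?

A: For the step as drawn there is a reaction energy that comes to -20.4 kcal/mol in electronic energy between the minima at the two ends of the path at PBE0-D3(BJ)/def2-TZVP//B3LYP-D3(BJ)/def2-SVP in the gas phase.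

B: Now the saddle point itself. What is its shape?

A: The reacting atoms form a ring of six atoms, and at the saddle point they lie in a chair.

B: How long is the forming bond there?

A: The optimised structure has an N1-C5 distance of 2.22 Å at the transition state. The forecast of 2.20 Å for N1-C5 proved 0.02 Å too short, which counts as a hit. For scale, the same pair of atoms shows an N1-C5 distance of 1.45 Å at the product end of the path.

B: And the bond that breaks?

A: Here the path offers an O4-C6 distance of 1.44 Å at the reactant end of the path and an O4-C6 distance of 2.02 Å at the transition state. The forecast of 1.95 Å for O4-C6 proved 0.07 Å too short, which counts as a hit.

B: What do the electrons say about the four remaining ring bonds?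

A: A word on the scheme: bond orders are Wiberg bond orders in the IAO basis and charges are IAO charges, at B3LYP-D3(BJ)/def2-SVP. On the carbon of the imidate group there are a bond order of 1.40 for C7-O4 at the transition state and a bond order of 1.54 for N1-C7. On the allyl side there are a bond order of 1.41 for C6-C8 and a bond order of 1.48 for C8-C5.

B: Do the charges on the ring atoms tell us anything?

A: O4 carries a charge of -0.33 e on O4 at the reactant end of the path and a charge of -0.43 e on O4 at the transition state. C5 carries a charge of -0.28 e on C5 at the reactant end of the path and a charge of -0.16 e on C5 at the transition state.

B: How far have the two main bonds come, then?

A: The saddle point has a bond order of 0.30 for N1-C5 and a bond order of 0.35 for O4-C6. N1-C5 has covered 31% of the way to its product bond order. O4-C6 has covered 61% of the way to its product bond order. O4-C6 is further along than N1-C5 at the transition state, and the structure has a synchronicity of 0.67 at the transition state.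

B: And where on the path does that put the structure?

A: The path has a single stage. The two forming and breaking bonds have made 46% of their change in bond order on average at the transition state. The blind forecast that the transition state would be early does not hold: this is a central transition state.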